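The trifluoroacetyl member: `C[C:9]1(C)[O:5][CH:1]=[C:7]1C(=O)C(F)(F)F>>C[C:9](C)=[C:7](C(=O)C(F)(F)F)[CH:1]=[O:5]`

The trimethylsiloxy member: `C[Si](C)(C)O[C:7]1=[CH:1][O:5][C:9]1(C)C>>C[Si](C)(C)O[C:7](=[C:9](C)C)[CH:1]=[O:5]`

As drawn, from left to right, either reaction is a four-electron ring opening of a 2H-oxete.

Common to the trifluoroacetyl member and the trimethylsiloxy member is a four-membered ring of one oxygen and three carbons. O5 is bonded to C1 and C9; C1 bears one hydrogen and is double-bonded to C7; C9 bears two methyl groups and closes the ring through its bond to C7. In both reactions the O5-C9 bond breaks and the ring opens, with no bond forming between atoms that are unjoined in the reactant. In the same step, O5-C1 rises to a double bond, C1-C7 drops to a single bond, and C7-C9 rises to a double bond. The one group that differs stands on C7: a trifluoroacetyl group, joined through its carbonyl carbon, in the trifluoroacetyl member, and a trimethylsiloxy group, joined through its oxygen, in the trimethylsiloxy member. C7 thus carries the group directly; it neither gains nor loses a bond outright, both of its ring bonds change order, and its neighbour C9 is the carbon that parts from O5. Each product is an open-chain aldehyde, in which C1 and O5 form the aldehyde group on C7, and C7 is double-bonded to C9, the carbon with the two methyl groups.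

The zero of both barriers is the reactant at its lowest located minimum; all barriers here are electronic energies in the gas phase; which barrier is the lower is said only for gaps over 1.0 kcal/mol; the geometries come from B3LYP-D3(BJ)/def2-SVP for both levels. The trifluoroacetyl member comes to a barrier of 24.8 kcal/mol at M06-2X/def2-TZVP, the trimethylsiloxy member to one of 33.2 kcal/mol, a gap of 8.4 kcal/mol with the trifluoroacetyl member as the lower. For the trifluoroacetyl member the barrier at ωB97M-V/def2-TZVP is 22.4 kcal/mol, for the trimethylsiloxy member it is 30.8 kcal/mol; the trifluoroacetyl member's is the lower by 8.4 kcal/mol. The barriers move by -2.4 kcal/mol for the trifluoroacetyl member and by -2.4 kcal/mol for the trimethylsiloxy member between M06-2X/def2-TZVP and ωB97M-V/def2-TZVP; the gap, the trimethylsiloxy member's barrier less the trifluoroacetyl member's, stays at +8.4 kcal/mol: no move, to the tenth. Taking the counted pairs of the class together, 368 pairs of 264 reactions, a barrier's move has a median size of 2.6 kcal/mol, a gap's move one of 0.2 kcal/mol, and eight of ten gaps move by no more than 0.4 kcal/mol; of the 296 pairs whose gap is called at M06-2X/def2-TZVP, the order is kept at ωB97M-V/def2-TZVP by 288, turned round by none and too close to call for 8; this pair is one of those counted. When a further pair of the class is taken up, carry the gap over from M06-2X/def2-TZVP to ωB97M-V/def2-TZVP unchanged and allow 0.4 kcal/mol, which covers eight cases of ten; the barriers themselves move at least twice as far: 2.6 kcal/mol in the median against 0.2 kcal/mol; the 0.4 kcal/mol comes from the spread of the gaps' moves and holds nothing of the error of either level. This pair's own move of the gap, 0.0 kcal/mol, lies within the 0.4 kcal/mol of eight in ten; the order of the two holds, with the trifluoroacetyl member the lower at M06-2X/def2-TZVP as at ωB97M-V/def2-TZVP.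

How often such an estimate holds was counted on some computed cases of the class; for further cases it may hold less often.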